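The forecaster had the drawn step in front of it: `C=C[C:2]([CH:6]=[CH2:7])=[O:9].CC(C)O[CH:3]=[CH2:8]>>C=C[C:2]1=[CH:6][CH2:7][CH2:8][C@@H:3](OC(C)C)[O:9]1`. It also knew which bonds change, along with the level of theory and the medium. No computed number reached it.

The step drawn here, read from left to right, is a hetero-Diels-Alder reaction of a heterodiene with an alkene.

Partner A is `C=C[C:2](=[O:9])[CH:6]=[CH2:7]`, which bears C2, C6, C7 and O9, and partner B is `[CH2:8]=[CH:3]OC(C)C`, which bears C3 and C8.

What can be read off the drawing? Two bonds form, C7-C8 and O9-C3, and the product holds a six-membered ring of O9, C2, C6, C7, C8 and C3. C2-O9 drops to a single bond and C6-C2 rises to a double bond. C7-C6 drops to a single bond, and so does C8-C3. The isopropoxy group stands on C3.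

What shape of transition state should follow from these structures? The forecaster reasoned that the alkoxy group on C3 would push electron density onto C8. It judged C8 to be the nucleophilic end, which should attack the electrophilic C7. The forecaster expected the two partners to be well matched. C7-C8 should therefore form first and be well advanced at the saddle point. O9-C3 should lag far behind it.

The forecaster expected an early transition state, since C7-C8 alone should be seriously formed by then. The heavy-atom framework should still be close to the separated molecules.

How high should the step stand? The forecaster reasoned that the electronic barrier itself would be moderate. It argued that bringing two molecules together would add a large entropic penalty at room temperature.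

How long are the new bonds at the saddle point? The optimised structure has a C7-C8 distance of 1.96 Å at the transition state. The forecast of 2.05 Å for C7-C8 came out 0.09 Å too long, which counts as a hit.

The other forming bond shows an O9-C3 distance of 2.51 Å. The forecast of 2.60 Å for O9-C3 came out 0.09 Å too long, which counts as a hit. The finished ring has a C7-C8 distance of 1.53 Å at the product end of the path and an O9-C3 distance of 1.44 Å.

How far have the bonds come by then? The bond orders are of Wiberg's kind, in the IAO basis and the charges are IAO charges, at B3LYP-D3(BJ)/def2-SVP. The two forming bonds carry a C7-C8 bond order of 0.52 at the transition state and an O9-C3 bond order of 0.14. C7-C8 stands at 51% of its change in bond order, and O9-C3 stands at 15% of its change in bond order. The two forming bonds have made 33% of their change in bond order on average. The blind forecast that the transition state would be early holds: the saddle point is early.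

What about the course of the path? Along the path the bonds change in one stage, and along the path C7-C8 changes before O9-C3.

Which frontier pair lies closer, and where does charge go? The gap from the HOMO of partner A to the LUMO of partner B at B3LYP-D3(BJ)/def2-SVP, 7.8 eV, is larger than the gap from the HOMO of partner B to the LUMO of partner A at B3LYP-D3(BJ)/def2-SVP, 3.8 eV. At the saddle point, partner B has given up 0.31 e of charge at the transition state.

Now the energy. Unless something else is named, an energy here is a free energy (low modes after Grimme, 1 atm) at M06-2X/def2-TZVP on geometries from B3LYP-D3(BJ)/def2-SVP in the gas phase and a barrier is counted from the separated molecules.

What does it cost to bring the partners into the saddle-point geometry, and what comes back from their contact? The 15.5 kcal/mol of electronic energy to distort partner A, the 10.1 kcal/mol of electronic energy to distort partner B and the electronic interaction energy of -19.6 kcal/mol between them add up to the barrier of 6.0 kcal/mol in electronic energy above the separated molecules at B3LYP-D3(BJ)/def2-SVP in the gas phase.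

What does the whole step deliver? The calculation arrives at a reaction energy of -19.5 kcal/mol between the separate, relaxed molecules of the two sides, in free energy (low modes after Grimme, 1 atm) at M06-2X/def2-TZVP//B3LYP-D3(BJ)/def2-SVP in the gas phase.

That leaves the height of the step. The computed answer is a 27.0 kcal/mol barrier above the separated molecules, in free energy (low modes after Grimme, 1 atm) at M06-2X/def2-TZVP//B3LYP-D3(BJ)/def2-SVP in the gas phase. The blind forecast of 27.5 kcal/mol for the barrier in free energy (low modes after Grimme, 1 atm) above the separated molecules at M06-2X/def2-TZVP//B3LYP-D3(BJ)/def2-SVP in the gas phase came out 0.5 kcal/mol too high, which counts as a hit.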